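Let's begin at the reactant end of the path, with two separate molecules in front of you and every bond as drawn on the left. Here is the reaction: `COC(=O)C[C:2]#[N+:5][S-:4].CNC(=O)[CH:6]=[CH2:9]>>CNC(=O)[C@H:6]1[S:4][N:5]=[C:2](CC(=O)OC)[CH2:9]1`.

Take the left-hand molecule, `COC(=O)C[C:2]#[N+:5][S-:4]`. Read it from its reacting end: S4 sits on N5, and N5 sits on C2. C2 and N5 share a triple bond, N5 carries the formal positive charge and S4 the formal negative one. What hangs on C2? A methylene group, which carries a methyl ester group. Now the partner, `[CH2:9]=[CH:6]C(=O)NC`. Its double bond joins C6 and C9. C9 is a bare methylene end, while C6 holds one hydrogen and the carbonyl carbon of an amide whose nitrogen bears a methyl group.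

Now look at the right-hand side, `CNC(=O)[C@@H:6]1[CH2:9][C:2](CC(=O)OC)=[N:5][S:4]1`. This molecule contains a five-membered ring. Walk round that ring and you meet C6, S4, N5, C2 and C9. Which bonds have to change to get there? Two new bonds form: C2-C9 and S4-C6. C9-C6 drops to a single bond. C2-N5, a triple bond on the left, is drawn as a double bond on the right.

As drawn, from left to right, this step is a 1,3-dipolar cycloaddition of a nitrile sulfide to an alkene.

Three questions are open. Where on the path does the transition state lie? How high is the barrier? How many stages does the path have?

You need two conventions to follow the path. For the energies, barriers are counted from the complex of the two partners; unless something else is named they are given in electronic energy, in the gas phase, at B3LYP-D3(BJ)/def2-SVP. For the bonds, the bond orders are of Wiberg's kind, in the IAO basis.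

What is there to look at in the molecule? Two gaps, one between C2 and C9 and one between S4 and C6.

At 2% of the stretch of the path in which the bonds change the electronic energy at B3LYP-D3(BJ)/def2-SVP in the gas phase is 10.6 kcal/mol above the complex of the two partners, with C2-C9 at 2.64 Å (bond order 0.06), S4-C6 at 3.04 Å (0.06).

Now move along the stretch to the top of the climb. Where does the transition state lie? The transition state comes at 29% of the stretch of the path in which the bonds change. Look at the same two gaps at that spot.

At 29% of the stretch of the path in which the bonds change the electronic energy at B3LYP-D3(BJ)/def2-SVP in the gas phase is 15.2 kcal/mol above the complex of the two partners, with C2-C9 at 2.18 Å (bond order 0.30), S4-C6 at 2.84 Å (0.21).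

And the height? For that you get a barrier of 15.2 kcal/mol in electronic energy above the complex of the two partners at B3LYP-D3(BJ)/def2-SVP in the gas phase, and right beside it stands a barrier of 18.6 kcal/mol in electronic energy above the complex of the two partners at ωB97M-V/def2-TZVP//B3LYP-D3(BJ)/def2-SVP in the gas phase. Is this transition state an early or a late one? Judged by how far the bond changes have come, the transition state is early. And the stages? The path has a single stage.

Each new bond has a midpoint of its own change. Where on the stretch does each one reach it? C2-C9 reaches half of its change at 39% of the stretch of the path in which the bonds change, and S4-C6 reaches half of its change at 51% of that stretch.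

Go on past the transition state and look at the two gaps once more.

At 49% of the stretch of the path in which the bonds change the electronic energy at B3LYP-D3(BJ)/def2-SVP in the gas phase is 8.1 kcal/mol above the complex of the two partners, with C2-C9 at 1.84 Å (bond order 0.68), S4-C6 at 2.70 Å (0.46). At 49% of that stretch the path is not yet at its end: the energy there lies 40.5 kcal/mol above the minimum at the product end of the path. The calculation gives a -32.4 kcal/mol reaction energy in electronic energy between the minima at the two ends of the path at B3LYP-D3(BJ)/def2-SVP in the gas phase. B3LYP-D3(BJ)/def2-SVP puts this step's reaction energy too high: on the same geometries ωB97M-V/def2-TZVP gives -41.1 kcal/mol.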